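At the top of this step, which has come further, the bond being made or the bond being broken?

The step as drawn is `CC(C)[N+:1](=[CH2:9])[B-:4](F)(F)[CH2:3]/[CH:8]=[CH:6]/C>>CC(C)[N:1]([CH2:9][C@H:6](C)[CH:8]=[CH2:3])[B:4](F)F`.

The step drawn here, read from left to right, is a transfer of the allyl group from boron to the imine carbon within the adduct of an allylborane with an imine, over a ring of six, giving an aminoborane.

Read the left side atom by atom. N1 carries an isopropyl group and a formal positive charge, and it is double-bonded to the methylene carbon C9. B4 carries two fluorines and a formal negative charge, and it is bonded to N1 and to the methylene carbon C3. From C3 the chain runs on to C8, which is double-bonded to C6, and C6 bears a methyl group. The right side asks for one new bond, C6-C9, and one lost bond, C3-B4. In the same step C8-C3 rises to a double bond, while C6-C8 and N1-C9 each drop to a single bond.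

How long are the two reacting bonds at the saddle point, and how far has each come? The reacting atoms form a ring of six in a boat, and the optimised structure has C6-C9 at 2.12 Å and C3-B4 at 1.97 Å at the transition state. As yardsticks, the path offers C3-B4 measuring 1.63 Å at the reactant end of the path and C6-C9 measuring 1.55 Å at the product end of the path.

For the second question we turn to bond orders: bond orders are Wiberg bond orders in the IAO basis and charges are IAO charges, at B3LYP-D3(BJ)/def2-SVP. Here C6-C9 stands at 44% of its change in bond order at the transition state, and C3-B4 stands at 45% of its change in bond order. At the transition state, C3-B4 and C6-C9 are about equally far along, with a synchronicity of 0.99 at the transition state.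

What of the other bonds in the ring? The calculation has C8-C3 with a bond order of 1.40 at the transition state, C6-C8 with a bond order of 1.41 and N1-C9 with a bond order of 1.38. Between nitrogen and boron stands N1-B4 with a bond order of 0.92.

Where does this point lie between the two ends? This is a central transition state, and the path runs in one stage.

How high is the climb, and where does the step end? From here on, unless something else is named, barriers are counted from the reactant at its lowest located minimum and given in free energy (low modes after Grimme, 1 M), in the gas phase, at ωB97M-V/def2-TZVP//B3LYP-D3(BJ)/def2-SVP. The climb to the boat comes out as a barrier of 19.9 kcal/mol at ωB97M-V/def2-TZVP//B3LYP-D3(BJ)/def2-SVP in the gas phase, in free energy (low modes after Grimme, 1 M), above the reactant at its lowest located minimum. The step closes with a reaction energy of -21.1 kcal/mol at ωB97M-V/def2-TZVP//B3LYP-D3(BJ)/def2-SVP in the gas phase, in free energy (low modes after Grimme, 1 M), between the reactant and the product, each at its lowest located minimum.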